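Begin with what the forecaster had on its desk, and you will see how little that was. It saw the structures, the bonds that change, the level, the medium and what was asked. It saw no number from the calculation. Here is what lay in front of it: `COc1ccc([N:7]=[N+:9]=[N-:2])cc1.C/[CH:3]=[CH:1]\C=O>>COc1ccc([N:7]2[N:9]=[N:2][C@H:1](C=O)[C@@H:3]2C)cc1`.

The step drawn here, read from left to right, is a 1,3-dipolar cycloaddition of an azide to an alkene.

Partner A is `COc1ccc([N:7]=[N+:9]=[N-:2])cc1`, which bears N2, N7 and N9, and partner B is `C/[CH:3]=[CH:1]\C=O`, which bears C1 and C3.

What can you read off the drawing yourself? N7 carries the aromatic ring, and the methoxy group stands para to it on that ring. N9 is the middle nitrogen of the chain and N2 is its far end. C3 carries the methyl group and C1 carries the aldehyde group. N7-C3 forms, N2-C1 forms, and a ring of five atoms closes: N7, N9, N2, C1 and C3. C3-C1 drops to a single bond, and so does N7-N9.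

So how would you get from that drawing to a picture of the saddle point, with no computer at hand? The forecaster reasoned that C3 should be the electrophilic site of partner B. It thought that N7 would carry the largest share of the filled frontier orbital of partner A. It reasoned that the methoxy group should push extra density onto that nitrogen. The forecaster concluded that N7 reaching for C3 should be the main interaction. It expected N7-C3 to be the shorter forming bond at the saddle, and it expected N2-C1 to be the longer one.

And the height of the barrier? The forecaster expected a cost from bending the linear chain of partner A and from pyramidalizing the alkene carbons of partner B. It reasoned that the methyl group on C3 and the cis arrangement about the double bond would push the barrier up. Finally, what should the saddle point look like? The forecaster judged that the geometry would be past the mere approach stage, and it concluded that the transition state would be central.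

Now turn to the calculation. The path has a single stage. How long are the two forming bonds at the saddle point? The optimised structure has N7-C3 measuring 2.06 Å at the transition state; the forecast of 2.15 Å for N7-C3 is 0.09 Å longer than the calculated value and counts as a hit. Next comes N2-C1 measuring 2.19 Å. The forecast of 2.35 Å for N2-C1 is 0.16 Å longer than the calculated value. N7-C3 at the transition state, 2.06 Å, is shorter than N2-C1, 2.19 Å. For scale, look at the ring of the product, with N7-C3 measuring 1.48 Å at the product end of the path and N2-C1 measuring 1.48 Å.

Energies come next, and you need their convention: unless something else is named, an energy here is an electronic energy at ωB97M-V/def2-TZVP on geometries from B3LYP-D3(BJ)/def2-SVP in the gas phase and a barrier is counted from the complex of the two partners. What do the frontier orbitals of the two partners look like? Partner A has the HOMO of partner A at -5.8 eV at B3LYP-D3(BJ)/def2-SVP, and partner B has the LUMO of partner B at -1.9 eV at B3LYP-D3(BJ)/def2-SVP. The gap from the HOMO of partner B to the LUMO of partner A at B3LYP-D3(BJ)/def2-SVP, 6.0 eV, is larger than the gap from the HOMO of partner A to the LUMO of partner B at B3LYP-D3(BJ)/def2-SVP, 4.0 eV.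

What does it cost to bring each partner into shape? For the azide the calculation needs 21.5 kcal/mol of electronic energy to distort partner A into its transition-state shape at B3LYP-D3(BJ)/def2-SVP in the gas phase. The other partner takes 8.0 kcal/mol of electronic energy to distort partner B into its transition-state shape at B3LYP-D3(BJ)/def2-SVP in the gas phase. Once distorted, the two meet with an electronic interaction energy of -18.9 kcal/mol between the two distorted partners at the transition state at B3LYP-D3(BJ)/def2-SVP in the gas phase. The 21.5 kcal/mol of electronic energy to distort partner A, the 8.0 kcal/mol of electronic energy to distort partner B and the electronic interaction energy of -18.9 kcal/mol between them add up to the barrier of 10.6 kcal/mol in electronic energy above the separated molecules at B3LYP-D3(BJ)/def2-SVP in the gas phase.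

How high, then, is the step under the convention you met above? The climb comes out as a barrier of 22.2 kcal/mol above the complex of the two partners, in electronic energy at ωB97M-V/def2-TZVP//B3LYP-D3(BJ)/def2-SVP in the gas phase. The blind forecast of 22.0 kcal/mol for the barrier in electronic energy above the complex of the two partners at ωB97M-V/def2-TZVP//B3LYP-D3(BJ)/def2-SVP in the gas phase lies 0.2 kcal/mol under the calculated value and counts as a hit. Over the whole path, the calculation has a -21.0 kcal/mol reaction energy between the minima at the two ends of the path, in electronic energy at ωB97M-V/def2-TZVP//B3LYP-D3(BJ)/def2-SVP in the gas phase.

That leaves the look of the saddle point. Charges are IAO charges and bond orders are Wiberg bond orders in the IAO basis, at B3LYP-D3(BJ)/def2-SVP. Has charge moved between the partners? The structure has a net charge of 0.00 e on partner A at the transition state and a net charge of 0.00 e on partner B at the transition state. What about the two forming bonds? The saddle point carries N7-C3 with a bond order of 0.38 at the transition state and N2-C1 with a bond order of 0.34. The bond order of N7-C3 at the transition state, 0.38, and that of N2-C1, 0.34, are about the same. Inside the partners, the same structure has N7-N9 with a bond order of 1.37 at the transition state, N9-N2 with a bond order of 2.10 and C3-C1 with a bond order of 1.41. How far along is each forming bond? N7-C3 stands at 40% of its change in bond order, and N2-C1 stands at 34% of its change in bond order. The two forming bonds have made 37% of their change in bond order on average. The blind forecast that the transition state would be central does not hold: this is an early transition state.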